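Which bonds change, and between which labelled atoms, when this bridged lactone gives a six-membered carbocycle and carbon dioxide? In the drawn reaction `COC(=O)[C@@:5]12C[C@@H](C3CC3)[C@@H:7]([CH:1]=[CH:9]1)[O:4][C:3]2=O>>COC(=O)[C:5]1=[CH:9][CH:1]=[CH:7][C@H](C2CC2)C1.O=[C:3]=[O:4]`, the methyl ester group sits on the bridgehead C5, and a cyclopropyl group sits on the ring carbon directly bonded to the other bridgehead, C7. As drawn, from left to right, this step is a retro-Diels-Alder loss of carbon dioxide from the bicyclic adduct of a 2-pyrone and an alkene.

The reactant `COC(=O)[C@@:5]12C[C@@H](C3CC3)[C@@H:7]([CH:1]=[CH:9]1)[O:4][C:3]2=O` has three two-atom bridges between C5 and C7. One bridge is an alkene: C9 is bonded to C5, C1 is bonded to C7, and a double bond joins C9 and C1. Another is the lactone: C3 is the carbonyl carbon, bonded to C5, and O4 is the ring oxygen, bonded to C7. The remaining bridge is saturated, with a methylene carbon on C5 and the carbon bearing the cyclopropyl group on C7. C5 bears four carbons and no hydrogen: the ester carbon, C3, C9 and the methylene carbon. C7 bears one hydrogen beside C1, O4 and the cyclopropyl-bearing carbon.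

Two bonds break, C5-C3 and C7-O4, one at each bridgehead of the lactone bridge. O4-C3 rises to a double bond, and C3 leaves with its two oxygens as carbon dioxide, `O=C=O`. In the carbon framework, C5-C9 rises to a double bond, C1-C7 rises to a double bond, and C9-C1 drops to a single bond. The product `COC(=O)[C:5]1=[CH:9][CH:1]=[CH:7][C@H](C2CC2)C1` is a monocyclic cyclohexadiene of six ring carbons, with C5 bearing the ester group on one ring double bond and C7 bearing one hydrogen on the other.

B3LYP-D3(BJ)/def2-SVP, gas phase, for energies, geometries and harmonic frequencies alike; in this class one molecule passes through the saddle point, and both barriers count from the reactant at its lowest located minimum. Added here is the change in zero-point energy, the energy that a molecule's vibrations keep even at absolute zero. In electronic energy 29.0 kcal/mol, with zero-point energy 26.6 kcal/mol: this reaction's correction comes to -2.4 kcal/mol. 59 reactions counted for the class: a median correction of -2.7 kcal/mol, four in five between -2.8 kcal/mol and -2.5 kcal/mol. Among these reactions a correction of -2.7 kcal/mol brought the electronic barrier to the one with zero-point energy, within a margin of 0.2 kcal/mol, in at least four cases in five. 29.0 kcal/mol less 2.7 kcal/mol leaves 26.3 kcal/mol; computed: 26.6 kcal/mol; the gap, 0.3 kcal/mol, lies outside the margin.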